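The forecaster could see the structures, the bonds that change, the level and the medium, but it could see no number from the calculation. Here is the step as drawn: `CCC[CH-:2][S@@+:3](C)[C:4](C)(C)[CH3:8]>>CCC[CH2:2][S:3]C.C[C:4](C)=[CH2:8]`. As drawn, from left to right, this step is an alpha',beta elimination of a free sulfonium ylide over five centres, the ylide carbon taking the beta hydrogen, giving an alkene and a sulfide.

Reading the drawing as a synthetic chemist would, C2 carries the formal negative charge and stands next to S3, which carries the formal positive charge. S3 also holds a methyl group and a tert-butyl group. C4 is the central carbon of that tert-butyl group, C8 is one of its methyl carbons, and H8 sits on C8. On the way to the products, H8-C8 breaks, H8-C2 forms and C4-S3 breaks. C8-C4 rises to a double bond in the alkene, and S3 stays behind in the sulfide.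

The forecaster reasoned that the collapse of a charge-separated ylide into two neutral molecules would be clearly downhill. It concluded that the transition state should come early for that reason. At that point H8 should have moved only partway toward C2. The forecaster expected H8-C2 to be longer than H8-C8 there. H8-C8 should be only modestly stretched from a normal carbon-hydrogen bond. For the height of the step, the forecaster judged the leaving fragment good and the reach from C2 to H8 comfortable, and it guessed a barrier from those two points.

Now for the energies. The setting, unless another is named: electronic energy, B3LYP-D3(BJ)/def2-TZVP//B3LYP-D3(BJ)/def2-SVP, the gas phase, with a barrier measured from the minimum at the reactant end of the path. The whole step carries a reaction energy of -36.0 kcal/mol at B3LYP-D3(BJ)/def2-TZVP//B3LYP-D3(BJ)/def2-SVP in the gas phase, in electronic energy, between the minima at the two ends of the path. To get there, the molecule has to pass a 12.5 kcal/mol barrier at B3LYP-D3(BJ)/def2-TZVP//B3LYP-D3(BJ)/def2-SVP in the gas phase, in electronic energy, above the minimum at the reactant end of the path. The blind forecast of 20.0 kcal/mol for the barrier in electronic energy above the minimum at the reactant end of the path at B3LYP-D3(BJ)/def2-TZVP//B3LYP-D3(BJ)/def2-SVP in the gas phase was 7.5 kcal/mol too high.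

Next comes the geometry around the moving hydrogen. For the hydrogen on C8, the optimised structures show H8-C8 measuring 1.10 Å at the reactant end of the path and H8-C8 measuring 1.19 Å at the transition state. The forecast of 1.30 Å for H8-C8 was 0.11 Å too long. On the C2 side of the same hydrogen, the calculation has H8-C2 measuring 1.10 Å at the product end of the path and H8-C2 measuring 1.78 Å at the transition state. The forecast of 1.45 Å for H8-C2 was 0.33 Å too short. The carbon-sulfur bond shows C4-S3 measuring 1.98 Å at the reactant end of the path and C4-S3 measuring 2.42 Å at the transition state.

Lengths alone leave open how far each bond has come, and for that a chemist turns to bond orders. Charges are IAO charges and bond orders are Wiberg bond orders in the IAO basis, at B3LYP-D3(BJ)/def2-SVP. The sulfur carries a charge of 0.68 e on S3 at the reactant end of the path and a charge of 0.43 e on S3 at the transition state. The ylide carbon carries a charge of -0.62 e on C2 at the reactant end of the path and a charge of -0.47 e on C2 at the transition state. Within the departing group, the calculation has a C8-C4 bond order of 1.19, and the bond to sulfur stands at a C4-S3 bond order of 0.37. For the hydrogen, H8-C2 has made 23% of its change in bond order, and H8-C8 has made 24% of its change in bond order. On the sulfur side, C4-S3 has made 44% of its change in bond order. The three forming and breaking bonds have made 30% of their change in bond order on average. The blind forecast that the transition state would be early holds: the saddle point is early.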